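In `C=CC[N+:9](=[CH2:7])[O-:1].CC(C)(C)[C:6]#[CH:8]>>C=CC[N:9]1[CH2:7][CH:8]=[C:6](C(C)(C)C)[O:1]1`, two bonds form, C7-C8 and O1-C6; C7-N9 drops to a single bond and C8-C6 drops to a double bond. The molecule on the left is a nitrone: N9 carries a formal positive charge and is joined to the methylene carbon C7, and O1, singly bonded to N9, carries a formal negative charge. N9 also bears an allyl group, attached through its methylene carbon and ending in a carbon-carbon double bond. C7 bears two hydrogens and no other group. The second molecule, tert-butylacetylene, holds C6 and C8 in a triple bond. C8 is the terminal carbon and bears one hydrogen; C6 bears the tert-butyl group, whose central carbon carries three methyl groups. The product contains a new five-membered ring made up of O1, N9, C7, C8 and C6, and neither N9 nor O1 bears a formal charge in it. A card (a summary in numbers, counted over reactions of one class) of this reaction's class rests on 55 reactions that we have computed ourselves; each is, as drawn, a 1,3-dipolar cycloaddition of a nitrone to an alkyne; without exception they pair a nitrone with a terminal alkyne; of each the card counts the path that bonds the substituted carbon of the alkyne to the oxygen end of the dipole. Electronic energies throughout, at ωB97M-V/def2-TZVP//B3LYP-D3(BJ)/def2-SVP in the gas phase; barriers are measured from the separated molecules. Eight of ten barriers of the card lie between 8.0 kcal/mol and 12.7 kcal/mol; the median is 10.6 kcal/mol. With each member left out in turn, the median of the others misses its barrier by 1.5 kcal/mol on the mean and comes within two kcal/mol for 67% of them. The card's estimate for this reaction, made without it, comes to 10.5 kcal/mol. Computed, this reaction's barrier comes to 11.1 kcal/mol. Among the card's barriers this one lies inside the span that holds eight of ten. The estimate stands 0.6 kcal/mol too low, which is smaller than the 1.5 kcal/mol that the card errs by on the mean. At the saddle point, for C7-C8 the card's middle eight tenths run from 2.13 Å to 2.20 Å, the card's estimate is 2.16 Å, the calculated length 2.17 Å; for O1-C6 the card's middle eight tenths run from 2.07 Å to 2.24 Å, the card's estimate is 2.16 Å, the calculated length 2.25 Å.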